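`C[c:4]1[n:11][n:3][cH:8][n:7][n:6]1.O=[N+]([O-])[CH:9]=[CH2:1]>>C[C@:4]12[N:11]=[N:3][C@H:8]([N:7]=[N:6]1)[CH2:1][C@@H:9]2[N+](=O)[O-]`

`C[c:4]1[n:11][n:3][cH:8][n:7][n:6]1.C[CH:9]=[CH2:1]>>C[C@:4]12[N:11]=[N:3][C@H:8]([N:7]=[N:6]1)[CH2:1][C@@H:9]2C`

Taken from left to right as drawn, each of the two reactions is a Diels-Alder reaction of an azine with an alkene or allene.

The nitro member and the methyl member start from the same azine, `C[c:4]1[n:11][n:3][cH:8][n:7][n:6]1`, a six-membered ring of C4, N11, N3, C8, N7 and N6 that carries a methyl group on C4 and a hydrogen on C8. Its partner on the left-hand side is an alkene with the double bond C9-C1, in which C1 is a methylene end. The right-hand side of each reaction is a single bicyclic molecule: C4 and C8 are its bridgehead atoms, joined by three bridges, N11-N3, N6-N7 and C9-C1. Two new bonds stand there that the left-hand side lacks, C4-C9 and C8-C1, and no bond is lost. N11-N3 and N6-N7 each rise to a double bond. C4-N11, C4-N6, N3-C8 and N7-C8 each drop to a single bond, and C9-C1 drops to a single bond as well. The one group that is changed is a nitro group in the nitro member and a methyl group in the methyl member. On both sides it sits on C9 itself, one of the atoms whose bonds change.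

The four reaction energies are electronic energies, computed at B3LYP-D3(BJ)/def2-SVP; lower means further towards the negative; at 1.0 kcal/mol or less apart, two reaction energies are too close to call; reactants and products keep their gas-phase structures, and the solvent model is applied to these in a single-point calculation; for both members the reaction energy is taken between the separate, relaxed molecules of the two sides, right-hand side less left-hand side. The nitro member has a reaction energy of -21.1 kcal/mol in the gas phase, the methyl member one of -22.6 kcal/mol: a difference of 1.5 kcal/mol, and the methyl member lies lower. In a conductor-like polarizable continuum model of toluene, -20.0 kcal/mol is computed as the reaction energy of the nitro member, -22.3 kcal/mol as that of the methyl member; the difference comes to 2.3 kcal/mol, and the lower value belongs to the methyl member. The difference, the methyl member's reaction energy less the nitro member's, is what a formal exchange would cost or give: the methyl member's reaction forwards together with the nitro member's backwards. The nitro member's reaction energy shifts by +1.1 kcal/mol between the gas phase and the conductor-like model of toluene; the methyl member's shifts by +0.3 kcal/mol: the difference goes from -1.5 kcal/mol to -2.3 kcal/mol, a change of 0.8 kcal/mol. For this class the count runs over 319 pairs, which draw on 277 reactions: signs aside, the median is 0.9 kcal/mol for a reaction energy's shift and 0.4 kcal/mol for a difference's change, and 0.7 kcal/mol bounds the change in eight pairs out of ten; a lower member can be named in the gas phase in 233 pairs: in the conductor-like model of toluene the same member is lower in 217, the other in none, and the call is too close in 16; the pairs counted for the class include this pair. Given a further pair from this class, carry the difference in the gas phase over unchanged; eight times out of ten the difference in the conductor-like model of toluene lies within 0.7 kcal/mol of that; in 217 of the 233 ranked pairs the lower member stays the same; one reaction energy alone shifts by 0.9 kcal/mol in the median, at least double the 0.4 kcal/mol of a difference; the accuracy of the continuum model is not what these counts test. This pair: a change of 0.8 kcal/mol in the difference, outside the 0.7 kcal/mol that covers eight pairs in ten; and the methyl member keeps the lower reaction energy from the gas phase to the conductor-like model of toluene.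

How often such an estimate holds was counted on some computed cases of the class; for further cases it may hold less often.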